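`C[S@:9](=[O:4])[C:1]1([CH2:7]C#N)CCCCC1`

The reactant is built on a cyclohexane ring. One ring carbon, C1, carries the sulfur S9 and the side-chain carbon C7. S9 bears a methyl group and the oxygen O4, and C7 bears a cyano group and two hydrogens, one of them H7. The step as drawn is `C[S@:9](=[O:4])[C:1]1([CH2:7]C#N)CCCCC1>>C[S:9][OH:4].N#C[CH:7]=[C:1]1CCCCC1`.

As drawn, from left to right, this step is a sulfoxide syn elimination.

Which bonds change? H7-O4 forms, H7-C7 breaks, C1-S9 breaks, S9-O4 drops to a single bond, and C7-C1 rises to a double bond.

What might one foresee from these structures? The forecaster reasoned that the cyano group on C7 would make H7 more acidic and would lower the barrier. The forecaster argued that the carbon-sulfur bond would be fairly strong and would push the barrier back up. The forecaster expected the new conjugated alkene to help the reaction energy. It reasoned that one molecule going to two would earn nothing in electronic energy, and that the product holding S9 and O4 would be a high-energy species.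

How high is the climb from the reactant? Unless something else is named, an energy here is an electronic energy at ωB97M-V/def2-TZVP on geometries from B3LYP-D3(BJ)/def2-SVP in the gas phase and a barrier is counted from the reactant at its lowest located minimum. The calculation gives a 29.8 kcal/mol barrier at ωB97M-V/def2-TZVP//B3LYP-D3(BJ)/def2-SVP in the gas phase, in electronic energy, above the reactant at its lowest located minimum. As to this climb, the blind forecast of 26.0 kcal/mol for the barrier in electronic energy above the reactant at its lowest located minimum at ωB97M-V/def2-TZVP//B3LYP-D3(BJ)/def2-SVP in the gas phase came out 3.8 kcal/mol too low.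

What does the kind of energy do to that figure? Zero-point energy comes first, with a 25.8 kcal/mol barrier at ωB97M-V/def2-TZVP//B3LYP-D3(BJ)/def2-SVP in the gas phase, in electronic energy with zero-point energy, above the reactant at its lowest located minimum. Enthalpy comes next, with a 25.8 kcal/mol barrier at ωB97M-V/def2-TZVP//B3LYP-D3(BJ)/def2-SVP in the gas phase, in enthalpy, above the reactant at its lowest located minimum. The free energy of activation is the difference in free energy between the saddle point and the reactant, the quantity that enters the rate of the step. Harmonic treatment gives a 25.8 kcal/mol barrier at ωB97M-V/def2-TZVP//B3LYP-D3(BJ)/def2-SVP in the gas phase, in free energy (harmonic, 1 atm), above the reactant at its lowest located minimum. A change of standard state gives a 25.8 kcal/mol barrier at ωB97M-V/def2-TZVP//B3LYP-D3(BJ)/def2-SVP in the gas phase, in free energy (harmonic, 1 M), above the reactant at its lowest located minimum. Separate treatment of the low modes brings a 25.7 kcal/mol barrier at ωB97M-V/def2-TZVP//B3LYP-D3(BJ)/def2-SVP in the gas phase, in free energy (low modes after Grimme, 1 atm), above the reactant at its lowest located minimum. The last form, with that treatment and that standard state, stands at a 25.7 kcal/mol barrier at ωB97M-V/def2-TZVP//B3LYP-D3(BJ)/def2-SVP in the gas phase, in free energy (low modes after Grimme, 1 M), above the reactant at its lowest located minimum.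

What do other levels give on the same structures? Keeping the structures of the saddle point and of the minima on both sides as B3LYP-D3(BJ)/def2-SVP gave them, the barrier in electronic energy above the reactant at its lowest located minimum in the gas phase is 18.5 kcal/mol at B3LYP-D3(BJ)/def2-SVP, 21.2 kcal/mol at B3LYP/6-31G(d), 29.3 kcal/mol at ωB97X-D/def2-TZVP and 29.8 kcal/mol at ωB97M-V/def2-TZVP. Two shifts then place these against the level of the geometries. Set against B3LYP-D3(BJ)/def2-SVP, B3LYP/6-31G(d)//B3LYP-D3(BJ)/def2-SVP raises the barrier, counted from the reactant at its lowest located minimum, by 2.7 kcal/mol; both barriers are in electronic energy in the gas phase. Set against B3LYP-D3(BJ)/def2-SVP, ωB97X-D/def2-TZVP//B3LYP-D3(BJ)/def2-SVP raises the barrier, counted from the reactant at its lowest located minimum, by 10.8 kcal/mol; both barriers are in electronic energy in the gas phase.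

Where does the step lead? The path ends with a 5.0 kcal/mol reaction energy at ωB97M-V/def2-TZVP//B3LYP-D3(BJ)/def2-SVP in the gas phase, in electronic energy, between the minima at the two ends of the path. The geometries' own level has a -5.5 kcal/mol reaction energy at B3LYP-D3(BJ)/def2-SVP in the gas phase, in electronic energy, between the minima at the two ends of the path. The two sides show a 14.1 kcal/mol reaction energy at ωB97M-V/def2-TZVP//B3LYP-D3(BJ)/def2-SVP in the gas phase, in electronic energy, between the separate, relaxed molecules of the two sides. The blind forecast of 4.0 kcal/mol for the reaction energy in electronic energy between the separate, relaxed molecules of the two sides at ωB97M-V/def2-TZVP//B3LYP-D3(BJ)/def2-SVP in the gas phase came out 10.1 kcal/mol too low.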